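`CC(C)[C:4]#[N+:3][O-:8].COC[CH:6]=[CH2:1]`

Student: How high is the barrier of this cycloaddition, and how does the number depend on the level named beside it?

Tutor: Begin with the bonds. Two new bonds must be made: C4-C6 forms and O8-C1 forms. Nothing is broken outright. In the drawn structures the C4-N3 bond is triple on the left and double on the right, and C6-C1 drops to a single bond. The whole step is `CC(C)[C:4]#[N+:3][O-:8].COC[CH:6]=[CH2:1]>>COC[C@@H:6]1[C:4](C(C)C)=[N:3][O:8][CH2:1]1`. One reactant is `CC(C)[C:4]#[N+:3][O-:8]`, where C4 carries an isopropyl group and O8 bears the formal negative charge next to the positive N3. The other is `COC[CH:6]=[CH2:1]`, whose C6 holds the methoxymethyl group while C1 is the free methylene end. In the product `COC[C@@H:6]1[C:4](C(C)C)=[N:3][O:8][CH2:1]1` the substituted carbon C6 is joined to C4, and C1 is joined to O8. At the saddle point the reacting atoms form a ring of five atoms.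

Now a convention is needed: unless something else is named, an energy here is an electronic energy at B3LYP-D3(BJ)/def2-SVP in the gas phase, and a barrier is counted from the separated molecules. What does the climb to the saddle point cost at the level where the geometries were optimised? The calculation finds a 7.4 kcal/mol barrier in electronic energy above the separated molecules at B3LYP-D3(BJ)/def2-SVP in the gas phase. The product side then lies at a -44.1 kcal/mol reaction energy in electronic energy between the separate, relaxed molecules of the two sides at B3LYP-D3(BJ)/def2-SVP in the gas phase.

Every further level is a single point on these optimised geometries, the saddle point's and those of the minima. What happens when the dispersion term is left out of the name and the basis set is kept? Computed that way, the step has a 15.1 kcal/mol barrier in electronic energy above the separated molecules at B3LYP/def2-SVP//B3LYP-D3(BJ)/def2-SVP in the gas phase; going from B3LYP-D3(BJ)/def2-SVP to B3LYP/def2-SVP//B3LYP-D3(BJ)/def2-SVP, in electronic energy in the gas phase, raises the barrier, counted from the separated molecules, by 7.7 kcal/mol.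

Next, keep the dispersion term and exchange the basis set. Here the result is a 5.8 kcal/mol barrier in electronic energy above the separated molecules at B3LYP-D3(BJ)/6-31G(d)//B3LYP-D3(BJ)/def2-SVP in the gas phase, and going from B3LYP-D3(BJ)/def2-SVP to B3LYP-D3(BJ)/6-31G(d)//B3LYP-D3(BJ)/def2-SVP, in electronic energy in the gas phase, lowers the barrier, counted from the separated molecules, by 1.6 kcal/mol.

With both changes made, the single points yield a 13.5 kcal/mol barrier in electronic energy above the separated molecules at B3LYP/6-31G(d)//B3LYP-D3(BJ)/def2-SVP in the gas phase. Against the geometry's own level, going from B3LYP-D3(BJ)/def2-SVP to B3LYP/6-31G(d)//B3LYP-D3(BJ)/def2-SVP, in electronic energy in the gas phase, raises the barrier, counted from the separated molecules, by 6.2 kcal/mol.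

Two levels with other names remain. For the one that keeps the basis set and the dispersion term, going from B3LYP-D3(BJ)/def2-SVP to PBE0-D3(BJ)/def2-SVP//B3LYP-D3(BJ)/def2-SVP, in electronic energy in the gas phase, moves the barrier, counted from the separated molecules, by 0.4 kcal/mol, which counts as about the same. For the remaining one, going from B3LYP-D3(BJ)/def2-SVP to M06-2X/def2-TZVP//B3LYP-D3(BJ)/def2-SVP, in electronic energy in the gas phase, raises the barrier, counted from the separated molecules, by 8.4 kcal/mol.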